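`C[C:7]1=[CH:3][CH:6]=[CH:8][S:1][C:4]1(C)C`

A: Start with the ring as drawn. C4 carries two methyl groups and is bonded to S1 and C7, and C7 carries a methyl group of its own. C8, the other neighbour of S1, carries one hydrogen, and so do C3 and C6.

B: And the step itself?

A: `C[C:7]1=[CH:3][CH:6]=[CH:8][S:1][C:4]1(C)C>>C[C:7](/[CH:3]=[CH:6]\[CH:8]=[S:1])=[C:4](C)C`. S1-C4 breaks. S1-C8, C4-C7 and C3-C6 each rise to a double bond, while C7-C3 and C6-C8 each drop to a single bond. On the open chain, C4 keeps its two methyl groups and C7 keeps its one.

B: What kind of step is that?

A: As drawn, from left to right, this step is a six-electron ring opening of a 2H-thiopyran, in which the bond from sulfur to the saturated ring carbon breaks, to an open-chain thiocarbonyl compound with a cis middle double bond.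

B: What would one expect from the structures alone?

A: The forecaster reasoned that the breaking sigma bond and the shifting pi bonds should change together, so the path should run in one stage.

B: And the energy of the open chain?

A: The forecaster expected the open chain to lie above the ring, since its carbon-sulfur pi bond would be weak. It concluded that the transition state should then be late, with the new pi system largely formed.

B: What should that mean for the height of the barrier?

A: The forecaster argued that the barrier should stand well above that of a comparable oxygen ring opening, because the new pi bond would be weak and the sigma bond to be broken would be a full single bond. It expected the two methyl groups on C4 to pull the barrier slightly down.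

B: Then let us go along the path.

A: Energies are given in electronic energy at B3LYP-D3(BJ)/def2-SVP in the gas phase and a barrier is counted from the minimum at the reactant end of the path, unless something else is named. Bond orders are Wiberg bond orders in the IAO basis.

B: Take S1-C4. Where does it stand at a point on the climb?

A: Once 27% of the stretch of the path in which the bonds change lies behind, the electronic energy at B3LYP-D3(BJ)/def2-SVP in the gas phase has come to 16.5 kcal/mol above the minimum at the reactant end of the path; S1-C4 measures 2.24 Å (bond order 0.74).

B: Where does the transition state lie?

A: 67% of the stretch of the path in which the bonds change lies before the transition state. Now S1-C4 once more: once 67% of the stretch of the path in which the bonds change lies behind, the electronic energy at B3LYP-D3(BJ)/def2-SVP in the gas phase has come to 24.4 kcal/mol above the minimum at the reactant end of the path; S1-C4 measures 2.68 Å (bond order 0.26). From the point at 67% of that stretch the energy has 3.9 kcal/mol yet to fall to the minimum at the product end of the path. The step has a reaction energy that comes to 20.5 kcal/mol in electronic energy between the minima at the two ends of the path at B3LYP-D3(BJ)/def2-SVP in the gas phase.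

B: How high is the barrier?

A: The calculation gives a barrier that comes to 32.7 kcal/mol in electronic energy above the minimum at the reactant end of the path at ωB97M-V/def2-TZVP//B3LYP-D3(BJ)/def2-SVP in the gas phase. The path itself has a barrier that comes to 24.4 kcal/mol in electronic energy above the minimum at the reactant end of the path at B3LYP-D3(BJ)/def2-SVP in the gas phase. The blind forecast of 31.0 kcal/mol for the barrier in electronic energy above the minimum at the reactant end of the path at B3LYP-D3(BJ)/def2-SVP in the gas phase was 6.6 kcal/mol too high.

B: How far has the breaking bond come at the transition state?

A: The blind forecast that the transition state would be late holds: early or late is judged here by the bond order: the breaking bond has come 76% of its way at the transition state (early under 40%, late over 60%), which makes it late; the place on the way, in per cent of the stretch, is a second measure.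

B: Do the bonds change together or one after the other?

A: The blind forecast that the path would run in one stage holds: along the path the bonds change in one stage.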